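What do the drawn structures themselves say? The reactant `C[C@H]1C[C@]2(CO2)C1`, with labels `C[C@H]1C[C@]2(C1)[O:8][CH2:3]2`, is an epoxide joined through a single shared carbon to a four-membered carbon ring, and that ring bears a methyl group on the carbon opposite the shared one. The reacting carbon C3 is the methylene corner of the epoxide. It is bonded to the ring oxygen O8, to the shared carbon, and to the two hydrogens H3a and H3b. The methyl group sits three bonds and more away from C3; nothing but O8 and the shared carbon stands next to the reacting centre.

The products are `C[C@H]1C[C@]2([C-:3]=[O+:8]2)C1` and `[H][H]`. Both hydrogens leave the same carbon. C3-H3a breaks, C3-H3b breaks, and H3a-H3b forms. The three reacting atoms C3, H3a and H3b make a ring of three atoms at the transition state. C3 is left with two neighbours and is drawn with a formal negative charge, O8 with a formal positive one, and C3-O8 rises to a double bond in the drawing.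

A sceptic has several things to ask. How high is the climb for pulling two hydrogens off one carbon? Where on the path does the transition state lie? How do the two carbon-hydrogen bonds and the new hydrogen-hydrogen bond stand there? Does the path hold a resting place on the way?

Conventions must be settled beforehand. For the bonds, charges are IAO charges and bond orders are Wiberg bond orders in the IAO basis. For the energies, unless something else is named, an energy here is an electronic energy at B3LYP-D3(BJ)/def2-SVP in the gas phase, and a barrier is counted from the minimum at the reactant end of the path.

Take the last question to begin with: the path runs in one stage.

Now to a point close to the top, where the thing to look at is the distance between the two hydrogens and the lengths of their bonds to C3. The calculation gives that 27% into the stretch of the path in which the bonds change, the electronic energy at B3LYP-D3(BJ)/def2-SVP in the gas phase stands at 91.5 kcal/mol above the minimum at the reactant end of the path; H3a-H3b is 1.07 Å long (bond order 0.22), C3-H3a is 1.67 Å long (0.64), C3-H3b is 1.17 Å long (0.70).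

Where is the top itself? According to the calculation, the transition state lies at 29% of the stretch of the path in which the bonds change, and judged by how far the bond changes have come, the transition state is early. What of the bonds there? The calculation finds that at the transition state, C3-H3b and H3a-H3b are about equally far along.

How high is it? For the path's own top the calculation gives a barrier of 91.7 kcal/mol in electronic energy above the minimum at the reactant end of the path at B3LYP-D3(BJ)/def2-SVP in the gas phase. Does a second treatment of the energy on the same geometries tell otherwise? It gives a barrier of 95.0 kcal/mol in electronic energy above the minimum at the reactant end of the path at ωB97M-V/def2-TZVP//B3LYP-D3(BJ)/def2-SVP in the gas phase.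

When does each bond reach the midpoint of its change? By the computed bond orders, C3-H3a is half changed at 38% of the stretch of the path in which the bonds change, C3-H3b is half changed at 41% of that stretch, and H3a-H3b is half changed at 43% of that stretch.

What remains is the product end. There the things to look at are whether H3a and H3b have the length of a hydrogen molecule between them, what contact either still has with C3, and where the energy stands. In the calculation, 95% into the stretch of the path in which the bonds change, the electronic energy at B3LYP-D3(BJ)/def2-SVP in the gas phase stands at 73.6 kcal/mol above the minimum at the reactant end of the path; H3a-H3b is 0.77 Å long (bond order 0.92), C3-H3a is 2.61 Å long (0.06), C3-H3b is 1.99 Å long (0.07).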